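Two bonds form in `O=C(C(F)(F)F)/[CH:2]=[S+:3]/[O-:8].C[C:7]#[C:9]Br>>C[C:7]1=[C:9](Br)[O:8][S:3][C@@H:2]1C(=O)C(F)(F)F`: C2-C7 and O8-C9. As drawn, C2-S3 drops to a single bond and C7-C9 goes from triple to double, while no bond is marked as breaking outright. The step drawn here, read from left to right, is a 1,3-dipolar cycloaddition of a sulfine (a thiocarbonyl oxide) to an alkyne. This sulfine has two forms, and this step starts from the one with the larger group on carbon across from the oxygen; its barrier and reaction energy count from that form alone. Of the two molecules, partner A is `O=C(/[CH:2]=[S+:3]/[O-:8])C(F)(F)F`, which bears C2, S3 and O8, and partner B is `C[C:7]#[C:9]Br`, which bears C7 and C9.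

C2 bears a hydrogen and a carbonyl group that carries a trifluoromethyl group; C7 bears a methyl group and C9 a bromine atom. The product ring holds five atoms: C2, S3, O8, C9 and C7. Two new bonds have to close this ring, one at each end of the alkyne. Does one of them run ahead of the other, or do they grow in concert? How far has each come at the transition state, and what has happened meanwhile to the bonds already present?

Bond orders are Wiberg bond orders in the IAO basis and charges are IAO charges, at B3LYP-D3(BJ)/def2-SVP. The optimised structure has C2-C7 at 2.30 Å and O8-C9 at 2.12 Å at the transition state, and it shows a single imaginary frequency of 412i cm-1. The new ring ends up with C2-C7 measuring 1.52 Å at the product end of the path and O8-C9 measuring 1.35 Å. At the saddle point, the calculation finds C2-C7 with a bond order of 0.30 at the transition state and O8-C9 with a bond order of 0.30. In terms of progress, C2-C7 has covered 30% of the way to its product bond order, and O8-C9 has covered 28% of the way to its product bond order. C2-C7 and O8-C9 are about equally far along at the transition state, and along the path C2-C7 and O8-C9 change together. Among the bonds already present, the same structure has C2-S3 with a bond order of 1.29 at the transition state, C7-C9 with a bond order of 2.37 and S3-O8 with a bond order of 1.19. The path has a single stage, and the transition state is early.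

Which pair of frontier orbitals stands closer in energy? In the calculation, the gap from the HOMO of partner A to the LUMO of partner B at B3LYP-D3(BJ)/def2-SVP, 8.5 eV, is larger than the gap from the HOMO of partner B to the LUMO of partner A at B3LYP-D3(BJ)/def2-SVP, 2.9 eV.

The questions of energy remain, and energies are given in electronic energy at ωB97X-D/def2-TZVP//B3LYP-D3(BJ)/def2-SVP in the gas phase and a barrier is counted from the complex of the two partners, unless something else is named. What does it cost to bend each partner into its shape at the saddle point? Here, the electronic distortion energy of partner A at B3LYP-D3(BJ)/def2-SVP in the gas phase, 12.1 kcal/mol, is smaller than that of partner B, 13.4 kcal/mol. The calculation also has an electronic interaction energy of -12.7 kcal/mol between the two distorted partners at the transition state at B3LYP-D3(BJ)/def2-SVP in the gas phase.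

How high is the step itself? The computed climb comes to a 29.4 kcal/mol barrier above the complex of the two partners, in electronic energy at ωB97X-D/def2-TZVP//B3LYP-D3(BJ)/def2-SVP in the gas phase. And where does the step end? The path closes with a -48.0 kcal/mol reaction energy between the minima at the two ends of the path, in electronic energy at ωB97X-D/def2-TZVP//B3LYP-D3(BJ)/def2-SVP in the gas phase.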